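The question is how the step `C[C@@H:5]1[CH:7]=[C:4](c2cccc(C#N)c2)[CH2:6][N:8]=[N:2]1>>C/[CH:5]=[CH:7]/[C:4](c1cccc(C#N)c1)=[CH2:6].[N:8]#[N:2]` runs from its reactant end to its product end: which bonds change, how high is the barrier, and where does the transition state lie?

The reactant is a six-membered ring. C5 carries a methyl group and is bonded to N2 and C7. C6 is a methylene end, bonded to N8 and C4. C4 carries the aryl ring with its cyano group, and C7 stands between C5 and C4, with a double bond to C4. N2 and N8 are joined by a double bond. Two bonds break, C5-N2 and C6-N8. C5-C7 and C4-C6 rise to double bonds, C7-C4 drops to a single bond, and N8-N2 rises to a triple bond.

The step drawn here, read from left to right, is a retro-Diels-Alder loss of dinitrogen from a 3,6-dihydropyridazine to a diene.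

The forecaster expected a moderate barrier because the dinitrogen should be extraordinarily stable and the diene should be conjugated with the aryl ring on C4. It reasoned that stretching C5-N2 should place density on C4 beside the aryl ring, while stretching C6-N8 would place it on C7 with no aryl ring to help. The forecaster thought that the methyl group on C5 should weaken C5-N2. It expected C5-N2 to lengthen ahead of C6-N8. The forecaster pictured one transition state with no intermediate, and it concluded that the path would run in one stage. The forecaster expected an early transition state because the step should run strongly downhill with so stable a leaving group.

Barriers are counted from the minimum at the reactant end of the path; unless something else is named they are given in electronic energy, in the gas phase, at B3LYP-D3(BJ)/def2-SVP. Here by bond order is meant the Wiberg bond order in the IAO basis.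

For C5-N2 and C6-N8, at 26% of the stretch of the path in which the bonds change the electronic energy at B3LYP-D3(BJ)/def2-SVP in the gas phase is 8.7 kcal/mol above the minimum at the reactant end of the path, with C5-N2 at 1.88 Å (bond order 0.55), C6-N8 at 1.75 Å (0.66).

Where does the transition state lie? The transition state lies at 27% of the stretch of the path in which the bonds change. As to position, the blind forecast that the transition state would be early holds: the two breaking bonds have made 38% of their change in bond order at the transition state, on average: by that measure (under 40% early, over 60% late) it is early; where it lies on the way, in per cent of the stretch, is another measure.

How high is the barrier? The calculation gives a barrier of 12.0 kcal/mol in electronic energy above the minimum at the reactant end of the path at ωB97M-V/def2-TZVP//B3LYP-D3(BJ)/def2-SVP in the gas phase. Beside it stands a barrier of 8.7 kcal/mol in electronic energy above the minimum at the reactant end of the path at B3LYP-D3(BJ)/def2-SVP in the gas phase. The blind forecast of 27.0 kcal/mol for the barrier in electronic energy above the minimum at the reactant end of the path at B3LYP-D3(BJ)/def2-SVP in the gas phase lies 18.3 kcal/mol over the calculated value.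

Now the sequence of the two bonds. C5-N2 is half changed at 32% of the stretch of the path in which the bonds change, and C6-N8 is half changed at 38% of that stretch. The blind forecast that C5-N2 would change before C6-N8 along the path has the numbers leaning in its favour: they put C5-N2 ahead, though not by enough on every measure for a firm call. The forecast that the path would run in one stage holds: the path runs in one stage.

Then, for C5-N2 and C6-N8, at 49% of the stretch of the path in which the bonds change the electronic energy at B3LYP-D3(BJ)/def2-SVP in the gas phase is 1.8 kcal/mol above the minimum at the reactant end of the path, with C5-N2 at 2.09 Å (bond order 0.26), C6-N8 at 2.00 Å (0.32).

At 49% of that stretch the path is not yet at its end: the energy there lies 33.3 kcal/mol above the minimum at the product end of the path. The step has a reaction energy of -31.5 kcal/mol in electronic energy between the minima at the two ends of the path at B3LYP-D3(BJ)/def2-SVP in the gas phase.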